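The drawing `o1[cH:7][cH:6][cH:8][cH:3]1.CNC(=O)[CH:4]=[CH2:2]>>CNC(=O)[C@H:4]1[C@@H:3]2O[C@@H:7]([CH:6]=[CH:8]2)[CH2:2]1` puts the ring oxygen of the furan next to both C7 and C3 and the methylcarbamoyl group on C4, while C2 is a methylene end. As drawn, from left to right, this step is a Diels-Alder reaction. The step needs two bonds: C7-C2 forms and C3-C4 forms. C2-C4 drops to a single bond, C7-C6 drops to a single bond, C8-C3 drops to a single bond, and C6-C8 rises to a double bond. The oxygen ends up as a bridge over a new six-membered carbon ring, with the amide on C4 next door to the bridgehead C3. The saddle point in the calculation is endo, with the amide carbonyl s-cis to the C2-C4 double bond and the reacting atoms forming a ring of six atoms.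

Before I plan anything around this step, I want one figure for it. How high is the barrier? Which barrier, though, when one saddle point can be quoted as several numbers? How far apart do those numbers lie, and where does the step end up?

One convention first: unless the sentence names something else, read every energy as electronic energy at ωB97M-V/def2-TZVP on geometries from B3LYP-D3(BJ)/def2-SVP in the gas phase and every barrier as measured from the separated molecules. The starting figure for this step is an 18.8 kcal/mol barrier above the separated molecules, in electronic energy at ωB97M-V/def2-TZVP//B3LYP-D3(BJ)/def2-SVP in the gas phase. Now I go through the kinds of energy one at a time. Zero-point energy is the first stop, with a 20.2 kcal/mol barrier above the separated molecules, in electronic energy with zero-point energy at ωB97M-V/def2-TZVP//B3LYP-D3(BJ)/def2-SVP in the gas phase. Enthalpy comes next, and there the calculation arrives at a 19.5 kcal/mol barrier above the separated molecules, in enthalpy at ωB97M-V/def2-TZVP//B3LYP-D3(BJ)/def2-SVP in the gas phase.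

The free energy of activation is the difference in free energy between the saddle point and the separated molecules, the quantity a rate depends on. For this step the harmonic treatment brings a 32.8 kcal/mol barrier above the separated molecules, in free energy (harmonic, 1 atm) at ωB97M-V/def2-TZVP//B3LYP-D3(BJ)/def2-SVP in the gas phase. Treating the low modes separately gives a 33.2 kcal/mol barrier above the separated molecules, in free energy (low modes after Grimme, 1 atm) at ωB97M-V/def2-TZVP//B3LYP-D3(BJ)/def2-SVP in the gas phase. The standard state is the final switch. Moving it, the harmonic treatment comes to a 30.9 kcal/mol barrier above the separated molecules, in free energy (harmonic, 1 M) at ωB97M-V/def2-TZVP//B3LYP-D3(BJ)/def2-SVP in the gas phase. The low-mode treatment at that same standard state comes to a 31.3 kcal/mol barrier above the separated molecules, in free energy (low modes after Grimme, 1 M) at ωB97M-V/def2-TZVP//B3LYP-D3(BJ)/def2-SVP in the gas phase.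

That leaves the question of where the step leads. The step has a reaction energy that comes to -9.8 kcal/mol between the minima at the two ends of the path, in electronic energy at ωB97M-V/def2-TZVP//B3LYP-D3(BJ)/def2-SVP in the gas phase. The same step has a reaction energy that comes to -4.0 kcal/mol between the minima at the two ends of the path, in electronic energy at B3LYP-D3(BJ)/def2-SVP in the gas phase.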